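Groups on the reacting atoms, as drawn: hydrogens and a methyl group on the two carbons, a para-chlorophenyl group on one nitrogen, in `[CH2:4]=[N+:1]=[N-:6].C/[CH:7]=[N:2]/c1ccc(Cl)cc1>>C[C@H:7]1[CH2:4][N:1]=[N:6][N:2]1c1ccc(Cl)cc1`. The step drawn here, read from left to right, is a 1,3-dipolar cycloaddition of a diazo compound to an imine. Diazomethane, `[CH2:4]=[N+:1]=[N-:6]`, is a chain of three heavy atoms. C4 bears two hydrogens and is drawn double-bonded to N1, which carries the formal plus charge. N1 is drawn double-bonded to the terminal N6, which carries the formal minus charge and bears no substituent. The imine, `C/[CH:7]=[N:2]/c1ccc(Cl)cc1`, has C7 double-bonded to N2. C7 bears the methyl group and one hydrogen, and N2 bears the aryl ring, with the chlorine para to the ring carbon attached to N2. The methyl group and the aryl ring are drawn on opposite sides of that double bond, which makes this the E imine. The methyl carbon and the ring atoms carry no labels, and none of their bonds is among those that change. Two bonds form, each joining one end of the diazo chain to one imine atom: C4-C7 is the new carbon-carbon bond, and N6-N2 is the new nitrogen-nitrogen bond. C4-N1 drops to a single bond, and C7-N2 drops to a single bond. N1-N6 is drawn double on both sides of the arrow. New in `C[C@H:7]1[CH2:4][N:1]=[N:6][N:2]1c1ccc(Cl)cc1` is a five-membered ring of C7, C4, N1, N6 and N2, with three nitrogens in a row, no formal charges, and a stereocentre at C7. Barriers from the separated molecules, in electronic energy, in the gas phase, on geometries optimised at B3LYP-D3(BJ)/def2-SVP. At B3LYP-D3(BJ)/def2-SVP this step's barrier is 13.6 kcal/mol, at B3LYP-D3(BJ)/def2-TZVP 15.8 kcal/mol: a move by +2.2 kcal/mol. In its class, 46 steps computed alike, the same change comes to +3.2 kcal/mol in the median and to between +2.3 kcal/mol and +4.9 kcal/mol in eight of ten: this step lies under the lower end of that span. In eight of ten or more of these steps the class's median, added to the barrier at B3LYP-D3(BJ)/def2-SVP, gave the barrier at B3LYP-D3(BJ)/def2-TZVP to within 1.7 kcal/mol: on a next step of the class computed alike allow for that much. This step's own sum, 16.8 kcal/mol, misses its barrier at B3LYP-D3(BJ)/def2-TZVP by 1.0 kcal/mol: within the allowance; that allowance is the span's longer side: a step can lie beyond the nearer end of the span and within the allowance; with nothing added the two barriers lie 2.2 kcal/mol apart; this step is one of the 46 steps counted.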